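Student: How high is the barrier of this step: `Fc1c(Cn2c3c(cnc[n:4]3)c(n2)-c2oc(cc2)CO)cccc1.C=C[CH2:5][Br:1]>>c1cc(oc1-c1c2cnc[n+:4]([CH2:5]C=C)c2n(Cc2ccccc2F)n1)CO.[Br-:1]`?

Tutor: Begin with the drawing. In the substrate, N4 is a ring nitrogen that carries no substituent. One of its ring neighbours is a carbon bearing hydrogen. The other is a fusion carbon, which is bonded to the ring nitrogen that carries the fluorobenzyl group. In the allyl bromide, C5 is a methylene carbon with Br1 on one side and the vinyl group on the other. In the product, N4 bears C5 and a formal positive charge, and Br1 stands alone as bromide. So N4-C5 forms and C5-Br1 breaks.

The drawing shows a substitution of halide by the ring nitrogen of a pyridine-type ring.

How high does the saddle point of this step stand, and which number deserves the name of barrier? Several numbers belong to the same saddle point, so we have to fix our terms. The neural network potential OrbMol v2 yielded the geometries and energies. For what comes next, gas-phase electronic energy is meant, measured from the isolated molecules, unless said otherwise.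

In those terms this step has a barrier of 30.1 kcal/mol in electronic energy above the isolated molecules. The path started from a single starting conformer.

What about the kind of energy? The treatment of low modes after Grimme gives each vibration an entropy between that of a harmonic oscillator and that of a free rotor, closer to the rotor the softer the vibration, while zero-point energy and enthalpy stay harmonic. In the calculation, in free energy (Grimme's treatment of low modes, at 298 K and 1 atm), the barrier counted from the isolated molecules lies 14.8 kcal/mol higher than in electronic energy. The step then has a barrier of 44.9 kcal/mol in free energy above the separated molecules.

From where is the barrier counted? Two partners offer two zeros, and the second is the minimum that the substrate and the allyl bromide form with each other. For this step, from the complex of the two partners the electronic barrier is 6.7 kcal/mol higher than from the separated molecules. Quoted that way, this step has a barrier of 36.8 kcal/mol in electronic energy above the partners' complex. The free-energy counterpart is a barrier of 38.5 kcal/mol in free energy above the two partners' complex. The potential mimics ωB97M-V/def2-TZVPD.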